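Take the ether on the board, with an ethoxy group on one side of a methylene carbon and a cyclopropyl group on the other: `CC[O:9][CH2:7][CH:1]1CC1>>CC[O+:9]=[CH-:7].C1C[CH2:1]1`. A carbon-hydrogen bond forms, a carbon-carbon bond breaks, a carbon-hydrogen bond breaks and a carbon-oxygen single bond becomes a double bond: this pattern the step shares with the other members of its class, steps that start from one molecule, all from two public data sets, all recomputed at one level. For the class it counts which bonds change and which of them share an atom, nothing else in the molecule; no member has more than 10 non-hydrogen atoms.

What sits at the reacting atoms? You have O9, the ether oxygen, which bears the ethyl group and is bonded to C7. C7 is the methylene carbon: it carries two hydrogens, one of them H7, and its remaining bond goes to C1. C1 is the cyclopropyl carbon that holds the link to C7, and it carries one hydrogen of its own.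

Which bonds change? C7-H7 breaks and C1-H7 forms, while C7-C1 breaks as well. O9-C7 rises to a double bond. What do you get from one molecule? You get two: cyclopropane, `C1C[CH2:1]1`, in which C1 now bears two hydrogens, and `[CH-:7]=[O+:9]CC`, drawn with a positive charge on O9 and a negative charge on C7, which keeps one hydrogen. And at the saddle point? There C1, C7 and H7 form a ring of three atoms, and O9 lies outside it.

In this class one molecule passes through the saddle point; level, geometries and harmonic frequencies: B3LYP-D3(BJ)/def2-SVP, gas phase; both barriers count from the minimum at the reactant end of the path. The energy that vibrations keep at absolute zero, the zero-point energy, differs between starting point and saddle point: that difference is added to the electronic barrier. This step's barrier: 85.6 kcal/mol in electronic energy, 80.7 kcal/mol with zero-point energy; the correction is -4.9 kcal/mol. Over 199 counted steps of the class: a median correction of -4.3 kcal/mol, -5.3 kcal/mol to -3.2 kcal/mol for four in five; this step's correction lies inside that range. On a further step of the class take 4.3 kcal/mol off the electronic barrier and keep a margin of 1.1 kcal/mol: that held in at least four of five counted steps. 85.6 kcal/mol less 4.3 kcal/mol leaves 81.3 kcal/mol; computed: 80.7 kcal/mol; the gap, 0.6 kcal/mol, lies inside the margin.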